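`[CH2:9]=[NH+:7][CH2-:1].C[CH:2]=[CH2:8]>>C[C@@H:2]1[CH2:1][NH:7][CH2:9][CH2:8]1`

`[CH2:9]=[NH+:7][CH2-:1].CC(C)O[CH:2]=[CH2:8]>>CC(C)O[C@@H:2]1[CH2:1][NH:7][CH2:9][CH2:8]1`

The two reactions shown share their class: either one, taken from left to right as drawn, is a 1,3-dipolar cycloaddition of an azomethine ylide to an alkene.

The one group that differs is the substituent on C2: the methyl member carries a methyl group there, the isopropoxy member an isopropoxy group, attached through its oxygen. On the left-hand side of each reaction stand two molecules: the azomethine ylide, with C9 double-bonded to N7, a positive formal charge on N7 and a negative one on C1; and the alkene, with C2 double-bonded to the terminal C8. On the right-hand side stands one molecule, a saturated ring of five atoms, C1, N7, C9, C8 and C2, with a neutral nitrogen. In both reactions the new bonds are C9-C8 and C1-C2, and C9-N7 and C8-C2 each drops to a single bond. On both sides the changed group sits directly on C2, an atom whose bonds change: on the left on an alkene carbon, on the right on a ring carbon bonded to C1 and C8.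

Lower means more negative or less positive, and a lower member is named only where the two differ by more than 1.0 kcal/mol; either member's reaction energy is a difference between the separate, relaxed molecules of the two sides: right-hand side less left-hand side; the reaction energies compared are electronic ones, for the gas phase; reactants and products keep the structures optimised at B3LYP-D3(BJ)/def2-SVP, at whichever level their energy is computed.

At B3LYP-D3(BJ)/def2-SVP the methyl member shows a reaction energy of -65.7 kcal/mol, the isopropoxy member one of -63.2 kcal/mol; the difference comes to 2.5 kcal/mol, and the lower value belongs to the methyl member.

The methyl member has a reaction energy of -60.2 kcal/mol at B3LYP-D3(BJ)/def2-TZVP, the isopropoxy member one of -58.1 kcal/mol: the methyl member is lower in reaction energy by 2.1 kcal/mol.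

On paper, the isopropoxy member's reaction forwards and the methyl member's backwards add up to an exchange, whose energy is the isopropoxy member's reaction energy less the methyl member's.

The shifts from B3LYP-D3(BJ)/def2-SVP to B3LYP-D3(BJ)/def2-TZVP are +5.5 kcal/mol (the methyl member) and +5.1 kcal/mol (the isopropoxy member); that takes the difference from +2.5 kcal/mol to +2.1 kcal/mol: a change of 0.4 kcal/mol.

Within the class (603 counted pairs from 487 reactions), a reaction energy shifts by 6.9 kcal/mol in the median, a difference by 0.5 kcal/mol (sizes only); eight in ten differences change by 1.1 kcal/mol at most; for the 488 pairs that can be ranked at B3LYP-D3(BJ)/def2-SVP, the ranking at B3LYP-D3(BJ)/def2-TZVP is the same in 441, reversed in none and too close to call in 47; this pair is one of the pairs counted for the class.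

For a pair of the class that was not counted, the difference at B3LYP-D3(BJ)/def2-TZVP can be put equal to the one at B3LYP-D3(BJ)/def2-SVP, a rule that is off by 1.1 kcal/mol or less eight times out of ten; the ranking is kept in 441 of 488 ranked pairs; single reaction energies are shifted at least twice as much, 6.9 kcal/mol against 0.5 kcal/mol in the median; what is measured is the change of level, not the error of either level.

In this pair the difference changes by 0.4 kcal/mol, within the rule's 1.1 kcal/mol; the methyl member stays the lower member, at B3LYP-D3(BJ)/def2-SVP and at B3LYP-D3(BJ)/def2-TZVP.

How often such an estimate holds was counted on some computed cases of the class; for further cases it may hold less often.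

For steps of this kind the more reliable ωB97M-V/def2-TZVP puts the reaction energy about 14 kcal/mol lower than B3LYP-D3(BJ)/def2-TZVP does.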